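Begin with the groups on the reacting atoms, and read them off the reaction as drawn: `C[C:8]#[N+:7][N-:4][C:6](c1ccccc1)=[CH2:5]>>C[C:8]1=[N:7][N:4]=[C:6](c2ccccc2)[CH2:5]1`. What sits on C8? A methyl group, and that is its one substituent. And on C6? A phenyl ring, joined directly to that carbon, with the methylene end C5 as its neighbour on the other side. C5 carries two hydrogens and no other group. What about the two nitrogens between these carbons? N7 and N4 carry no substituent at all; N7 bears the formal plus charge and N4 the formal minus charge.

Now you can read the reactant as a whole. The reactant `[CH2:5]=[C:6]([N-:4][N+:7]#[C:8]C)c1ccccc1` is an open chain, and its reacting atoms run C8, N7, N4, C6, C5 in that order, with the methyl group on C8 at one end and the methylene at the other. The product `CC1=NN=C(c2ccccc2)C1` is a five-membered ring that has no formal charges and carries the same methyl and phenyl groups.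

As drawn, from left to right, this step is a 1,5-electrocyclisation of an N-vinyl nitrile imine.

Which bond is new? Look at the two ends of the chain: C8-C5 forms, and this one new bond closes the ring. How does the rest of the chain answer? C6-C5, a double bond in the reactant, drops to a single bond. N4-C6, drawn single in the reactant, rises to a double bond. C8-N7 is drawn as a triple bond in the reactant and as a double bond in the product. N4-N7 is drawn single on both sides.

Does any bond break as drawn? None does: every atom of the chain stays joined to the neighbours it had. Now walk round the product, and you meet C8, N7, N4, C6 and C5, then C8 again. C5 is now a methylene carbon between C6 and C8. C6 holds its phenyl ring and is doubly bonded to N4, while C8 holds its methyl group and is doubly bonded to N7. And the substituents? The bonds to the methyl group and to the phenyl ring are absent from those that change.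

How far a bond has come means the share that it has made of its change in Wiberg bond order between the path's two ends; energies are electronic, at B3LYP-D3(BJ)/def2-SVP, in the gas phase, counted from the minimum at the reactant end of the path.

This step's barrier is 16.7 kcal/mol and its reaction energy -41.9 kcal/mol.

The saddle point in numbers: C8-C5 2.42 Å (bond order 0.32).

The 104 steps of its class, computed alike, have a median of 26% for how far the forming bond has come at the saddle point, and eight of ten lie between 25% and 28%; here it is 26%: this step lies at that median.

Halved at the median of their reaction energies, -39.9 kcal/mol, these steps show a median of 26% at the saddle points of the more downhill half and of 27% in the other half: within a point of each other: in this class the two halves do not part; this step is of the more downhill half.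

Its class beside two others computed alike, in the order of their median reaction energies; each gives that median and the median of how far the bonds have come at the saddle points: this step's class, 104 steps: -39.9 kcal/mol, 26%; a 1,3-dipolar cycloaddition of a diazo compound to an imine, 53 steps: -14.6 kcal/mol, 37%; a 1,3-borotropic shift of an allylboron compound, 135 steps: +4.5 kcal/mol, 54%.

Within 2 points of the median of this step's class: there lie eight of ten or more of its steps, and so much a next step of the class has to allow for. With the geometries unchanged, a better level, ωB97M-V/def2-TZVP, gives this step a reaction energy of -52.3 kcal/mol. At ωB97M-V/def2-TZVP the median reaction energy for this step's class would be about -51 kcal/mol in place of -39.9 kcal/mol.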